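Groups at the reacting atoms, read off `C[B-:4](C)([CH2:9][CH:7]=[CH2:8])[N+:3](C(F)F)=[CH2:5]>>C[B:4](C)[N:3](C(F)F)[CH2:5][CH2:8][CH:7]=[CH2:9]`: boron B4 carries two methyl groups and an allyl group, attached through the methylene carbon C9, and it is bonded to N3. N3 carries a difluoromethyl group and a double bond to the methylene carbon C5. As drawn, from left to right, this step is a transfer of the allyl group from boron to the imine carbon within the adduct of an allylborane with an imine, over a ring of six, giving an aminoborane.

The reactant is a single molecule with two formal charges, minus on B4 and plus on N3. Within the allyl group, C9 is bonded to the carbon C7, which bears one hydrogen, and C7 has a double bond to the terminal methylene carbon C8. The new carbon-carbon link joins the far end of the allyl group to the imine carbon: C8-C5 forms, and C9-B4 breaks. Three drawn bond changes go with that. C8-C7 drops to a single bond, C7-C9 rises to a double bond, and N3-C5 drops to a single bond. At the saddle point, the reacting atoms make a ring of six in a boat. What is new in the product `[CH2:9]=[CH:7][CH2:8][CH2:5][N:3]([B:4](C)C)C(F)F`: C5 is a methylene carbon bonded to C8, C9 is a terminal methylene carbon double-bonded to C7, and B4 is three-coordinate. Neither B4 nor N3 bears a formal charge.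

In this class one molecule passes through the saddle point; level, geometries and harmonic frequencies: B3LYP-D3(BJ)/def2-SVP; an ideal gas, 298.15 K, 1 atm; barriers count from the reactant at its lowest located minimum. A Gibbs free energy of activation adds to the electronic barrier the changes in zero-point energy, thermal enthalpy and, times minus the temperature, entropy. The correction of +1.8 kcal/mol carries this step's electronic barrier, 3.9 kcal/mol, to the barrier in free energy, 5.7 kcal/mol. Four in five of 192 counted steps of the class show a correction from +1.0 kcal/mol to +2.4 kcal/mol, median +1.6 kcal/mol; this step's correction lies inside that range. Add 1.6 kcal/mol to a further step's electronic barrier to estimate its barrier in free energy; of the class's counted steps at least four in five lay within the margin, 0.8 kcal/mol. For this step the sum is 5.5 kcal/mol, the computed barrier 5.7 kcal/mol: a gap of 0.2 kcal/mol, inside the margin.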